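A: Look first at what sits on the reacting atoms in `COC(OC)[C@@H:1]1[CH2:5][C@@H:3]2[CH:2]=[CH:8][C@H:7]1[CH:11]=[CH:9]2>>COC(OC)[CH:1]=[CH2:5].[cH:3]1[cH:2][cH:8][cH:7][cH:11][cH:9]1`. C1 carries the dimethoxymethyl group and one hydrogen, C5 is a bare methylene, and C3 and C7 are the two bridgeheads, each with one hydrogen.

B: What links those bridgeheads?

A: Three bridges do: C1 and C5 form the saturated one, C2 and C8 share a double bond, and C11 and C9 share the other.

B: Which bonds have to go?

A: C3-C5 and C7-C1 break. C1-C5 rises to a double bond, and C3, C2, C8, C7, C11 and C9 end up as benzene. As drawn, from left to right, this step is a retro-Diels-Alder loss of an alkene from a bicyclooctadiene to an arene.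

B: What would one expect from the structures alone about where this step ends?

A: One would expect the new benzene ring to repay the two sigma bonds given up, so the step should run downhill. The forecaster judged the substituent on C1 to matter little for this. The forecaster expected a moderate release of energy on the electronic surface.

B: And the climb to the saddle point?

A: The forecaster pictured both breaking bonds lengthening in one event. The forecaster reasoned that the emerging benzene ring would begin to help at the saddle point. The substituent on C1 should trim the barrier slightly by easing the forming alkene.

B: How do we count the climb?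

A: Barriers are counted from the reactant at its lowest located minimum; unless something else is named they are given in electronic energy, in the gas phase, at ωB97M-V/def2-TZVP//B3LYP-D3(BJ)/def2-SVP. The calculation gives a barrier of 35.4 kcal/mol in electronic energy above the reactant at its lowest located minimum at ωB97M-V/def2-TZVP//B3LYP-D3(BJ)/def2-SVP in the gas phase. The blind forecast of 36.0 kcal/mol for the barrier in electronic energy above the reactant at its lowest located minimum at ωB97M-V/def2-TZVP//B3LYP-D3(BJ)/def2-SVP in the gas phase came out 0.6 kcal/mol too high, which counts as a hit.

B: And from the minimum at the reactant end of the path?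

A: The path shows a barrier of 35.4 kcal/mol in electronic energy above the minimum at the reactant end of the path at ωB97M-V/def2-TZVP//B3LYP-D3(BJ)/def2-SVP in the gas phase.

B: Now keep the geometries and change the level.

A: Keeping the structures of the saddle point and of the minima on both sides as B3LYP-D3(BJ)/def2-SVP gave them, the barrier in electronic energy above the reactant at its lowest located minimum in the gas phase is 28.5 kcal/mol at B3LYP-D3(BJ)/def2-SVP, 29.1 kcal/mol at B3LYP/6-31G(d), 28.1 kcal/mol at B3LYP-D3(BJ)/6-31G(d), 32.6 kcal/mol at PBE0-D3(BJ)/def2-TZVP and 35.4 kcal/mol at ωB97M-V/def2-TZVP.

B: How does each stand against the level of the geometries?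

A: Set against B3LYP-D3(BJ)/def2-SVP, B3LYP/6-31G(d)//B3LYP-D3(BJ)/def2-SVP moves the barrier, counted from the reactant at its lowest located minimum, by 0.5 kcal/mol, which counts as about the same, both in electronic energy in the gas phase. Next, set against B3LYP-D3(BJ)/def2-SVP, B3LYP-D3(BJ)/6-31G(d)//B3LYP-D3(BJ)/def2-SVP moves the barrier, counted from the reactant at its lowest located minimum, by 0.5 kcal/mol, which counts as about the same, both in electronic energy in the gas phase. Then, set against B3LYP-D3(BJ)/def2-SVP, PBE0-D3(BJ)/def2-TZVP//B3LYP-D3(BJ)/def2-SVP raises the barrier, counted from the reactant at its lowest located minimum, by 4.1 kcal/mol, both in electronic energy in the gas phase.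

B: Where does the step lead?

A: The step has a reaction energy in electronic energy between the minima at the two ends of the path at ωB97M-V/def2-TZVP//B3LYP-D3(BJ)/def2-SVP in the gas phase that comes to -1.3 kcal/mol. The path also shows a reaction energy in electronic energy between the minima at the two ends of the path at B3LYP-D3(BJ)/def2-SVP in the gas phase that comes to -6.7 kcal/mol. The calculation finds a reaction energy in electronic energy between the separate, relaxed molecules of the two sides at ωB97M-V/def2-TZVP//B3LYP-D3(BJ)/def2-SVP in the gas phase that comes to 2.2 kcal/mol. The blind forecast of -11.0 kcal/mol for the reaction energy in electronic energy between the separate, relaxed molecules of the two sides at ωB97M-V/def2-TZVP//B3LYP-D3(BJ)/def2-SVP in the gas phase came out 13.2 kcal/mol too low.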